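Start with the drawing: `CO[CH2:6][C@@H:7](C)[O:8][CH:1]=[O:9]>>CO/[CH:6]=[CH:7]/C.[O:8]=[CH:1][OH:9]`. What sits on the reacting atoms? C6 carries a methoxy group and the hydrogen H6. Its neighbour C7 carries a methyl group and the ester oxygen O8, and O8 leads to the formyl carbon C1 with its carbonyl oxygen O9.

The step drawn here, read from left to right, is an ester pyrolysis (syn elimination of an acid from a carboxylic or carbonic ester).

Which bonds must change? H6-O9 forms, while H6-C6 and C7-O8 break. C6-C7 rises to a double bond, O8-C1 rises to a double bond, and C1-O9 drops to a single bond. At the transition state the reacting atoms form a ring of six atoms.

What would you guess from that alone? The forecaster reasoned that C7 should take on partial positive character as its bond to O8 stretches, and that the methyl group should modestly support it. The forecaster expected the methoxy group on C6 to lower the barrier somewhat relative to a simple alkyl ester. The forecaster argued that the formate should help in the same direction. For the overall energy, the forecaster reasoned that giving up a carbon-oxygen sigma bond and a carbon-hydrogen bond for a carbon-carbon pi bond and an oxygen-hydrogen bond should cost energy. Conjugation of the methoxy lone pair and methyl substitution on the alkene would partly compensate, leaving a mildly uphill step.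

How high is the barrier, then? Settle the convention: barriers are counted from the reactant at its lowest located minimum; unless something else is named they are given in electronic energy, in the gas phase, at ωB97M-V/def2-TZVP//B3LYP-D3(BJ)/def2-SVP. The bare climb comes out as a 51.6 kcal/mol barrier in electronic energy above the reactant at its lowest located minimum at ωB97M-V/def2-TZVP//B3LYP-D3(BJ)/def2-SVP in the gas phase. The blind forecast of 42.0 kcal/mol for the barrier in electronic energy above the reactant at its lowest located minimum at ωB97M-V/def2-TZVP//B3LYP-D3(BJ)/def2-SVP in the gas phase was 9.6 kcal/mol too low.

Now go through the kinds of energy. Zero-point energy brings you to a 46.6 kcal/mol barrier in electronic energy with zero-point energy above the reactant at its lowest located minimum at ωB97M-V/def2-TZVP//B3LYP-D3(BJ)/def2-SVP in the gas phase. What is the enthalpy of activation? It is the heat content of the saddle point minus that of the reactant, with the vibrational, rotational and translational terms included. On that scale you have a 46.7 kcal/mol barrier in enthalpy above the reactant at its lowest located minimum at ωB97M-V/def2-TZVP//B3LYP-D3(BJ)/def2-SVP in the gas phase. Free energy comes next, with a 46.4 kcal/mol barrier in free energy (harmonic, 1 atm) above the reactant at its lowest located minimum at ωB97M-V/def2-TZVP//B3LYP-D3(BJ)/def2-SVP in the gas phase. Change the standard state and you read a 46.4 kcal/mol barrier in free energy (harmonic, 1 M) above the reactant at its lowest located minimum at ωB97M-V/def2-TZVP//B3LYP-D3(BJ)/def2-SVP in the gas phase. Treating the low modes differently gives a 46.4 kcal/mol barrier in free energy (low modes after Grimme, 1 atm) above the reactant at its lowest located minimum at ωB97M-V/def2-TZVP//B3LYP-D3(BJ)/def2-SVP in the gas phase. Both changes at once yield a 46.4 kcal/mol barrier in free energy (low modes after Grimme, 1 M) above the reactant at its lowest located minimum at ωB97M-V/def2-TZVP//B3LYP-D3(BJ)/def2-SVP in the gas phase.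

From where do you count? So far the count ran from the reactant at its lowest located minimum. The minimum at the reactant end of the path is a starting point of its own. Back in electronic energy, counted from there, you find a 49.5 kcal/mol barrier in electronic energy above the minimum at the reactant end of the path at ωB97M-V/def2-TZVP//B3LYP-D3(BJ)/def2-SVP in the gas phase.

Where does the step lead? The path closes with an 8.4 kcal/mol reaction energy in electronic energy between the minima at the two ends of the path at ωB97M-V/def2-TZVP//B3LYP-D3(BJ)/def2-SVP in the gas phase. The calculation also reports a 7.3 kcal/mol reaction energy in electronic energy between the minima at the two ends of the path at B3LYP-D3(BJ)/def2-SVP in the gas phase. The separated products show a 14.7 kcal/mol reaction energy in electronic energy between the separate, relaxed molecules of the two sides at ωB97M-V/def2-TZVP//B3LYP-D3(BJ)/def2-SVP in the gas phase. The blind forecast of 11.0 kcal/mol for the reaction energy in electronic energy between the separate, relaxed molecules of the two sides at ωB97M-V/def2-TZVP//B3LYP-D3(BJ)/def2-SVP in the gas phase was 3.7 kcal/mol too low.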